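Start with what sits at the reacting atoms, and read it off the drawing: `C/C=[C:1](/N)[CH2:4][C:7](N)=[O:2]>>C/C=[C:1](/N)[O:2][C:7](N)=[CH2:4]`.

Sorted by what happens to the bonds, this step stands with steps that start from one molecule, from two public data sets, recomputed at one level, in which likewise a carbon-oxygen bond forms, a carbon-carbon bond breaks, a carbon-carbon single bond becomes a double bond and a carbon-oxygen double bond becomes a single bond. The class takes in which changing bonds share an atom and leaves out all else in a structure; in size the members go up to 10 non-hydrogen atoms.

What do you have on the left? A chain of five carbon atoms with a methyl group at one end and a primary amide at the other. C7 is the amide carbon: it carries an amino group and is double-bonded to O2. C4, a methylene carbon, links C7 to C1. C1 carries another amino group and is an alkene carbon, double-bonded to the carbon that bears the methyl group.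

Which bonds change? C1-O2 forms and C1-C4 breaks. In the same step, C7-C4 rises to a double bond and C7-O2 drops to a single bond. And the atoms of the saddle point? There, C1, C4, C7 and O2 form a ring of four atoms.

What is new on the right? O2, a carbonyl oxygen in the reactant, now bridges C1 and C7. C1 bears O2 in place of C4. C7 bears O2 through a single bond and C4 through a double bond, and C4 is now a methylene end, bonded to C7 alone among the heavy atoms.

One level throughout, B3LYP-D3(BJ)/def2-SVP, geometries and harmonic frequencies included; 298.15 K, an ideal gas at 1 atm; in this class one molecule passes through the saddle point; each barrier is taken from the minimum at the reactant end of the path. From electronic to Gibbs free energy a barrier adds three changes: zero-point energy, thermal enthalpy, and entropy times minus the temperature. A correction of -2.9 kcal/mol leads from this step's barrier of 82.8 kcal/mol in electronic energy to 79.9 kcal/mol in free energy. Counted over 244 of the class's steps, the correction has a median of -1.8 kcal/mol; the middle four fifths reach from -3.2 kcal/mol to -0.4 kcal/mol; the step told here lies inside that range. An estimate for a further step of the class: its electronic barrier with 1.8 kcal/mol taken off, give or take 1.4 kcal/mol; at least four counted steps in five bear that out. Tried on this step: 82.8 kcal/mol with 1.8 kcal/mol taken off comes to 81.0 kcal/mol; the calculation gives 79.9 kcal/mol: 1.1 kcal/mol off, inside the margin.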